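`O(C[C:2](=[O:1])[N:3]1[C@@H:6](CC[CH2:4]1)[C:5](=O)Oc1c(C(O)=O)cccc1)c1ccccc1`
`[CH2:7]1[N:12]([C:8](=[O:9])[CH2:10][CH3:13])[CH2:11]c2c(OC1)c(C(OC)=O)cc(-c1cc(OC)c(OC)cc1)c2`

The part that moves is the bond from a carbonyl carbon to a ring nitrogen: C2-N3 in `O(C[C:2](=[O:1])[N:3]1[C@@H:6](CC[CH2:4]1)[C:5](=O)Oc1c(C(O)=O)cccc1)c1ccccc1`, molecule A, and C8-N12 in `[CH2:7]1[N:12]([C:8](=[O:9])[CH2:10][CH3:13])[CH2:11]c2c(OC1)c(C(OC)=O)cc(-c1cc(OC)c(OC)cc1)c2`, molecule B. In each the step is a rotation about the bond from carbon to nitrogen in a tertiary amide. At the moving part the drawings share a pattern. Each nitrogen has three carbon neighbours and no hydrogen: two belong to its ring, and the third is the carbonyl carbon outside that ring. Each carbonyl carbon carries its oxygen and a carbon substituent. Both energies and geometries stem from a neural network potential, OrbMol v2. The drawings differ in what surrounds that shared unit. In molecule A, N3 belongs to a five-membered ring. Its ring neighbours are unlike: C4 is a methylene group, while C6 is a methine group bearing the ester carbon C5. The ester oxygen leads to a benzene ring with a carboxylic acid group on the adjacent ring carbon. C2 carries a phenoxymethyl group. In molecule B, N12 belongs to a seven-membered ring that is fused to a benzene ring and contains an ether oxygen. Both ring neighbours are methylene groups: C7 leads through a further methylene group to that oxygen, and C11 is attached directly to the benzene ring. C8 carries an ethyl group, made up of C10 and C13. The benzene ring also bears a methyl ester next to the ring oxygen and a dimethoxyphenyl group. The answer now takes each rotation in turn. The scale is gas-phase electronic energy, from the starting minimum. The first rotation passes over a saddle point 22.5 kcal/mol above the start for molecule A. Each barrier comes from one starting conformer only. The side of O1 of molecule A is held by C4 in the starting form and by C6 in the final form. C2-N3 of molecule A is 1.35 Å in the starting form, 1.43 Å at the top of the barrier and 1.35 Å in the final form. A turn about C5-C6 of molecule A comes with the motion. The end of molecule A lies 2.1 kcal/mol above the start. The potential stands in for ωB97M-V in def2-TZVPD. The other rotation crosses a 16.8 kcal/mol barrier for molecule B. C7 and C11 of molecule B trade places: C7 is on the side of O9 in the starting form, C11 in the final form. C8-N12 of molecule B moves from 1.37 Å through 1.44 Å at the top of the barrier to 1.36 Å. Torsion angles about the axis follow this exchange. At the top of the barrier the torsion angle O9-C8-N12-C7 of molecule B comes to 65°; it is about 0° in the starting form and about 175° in the final form. The dihedral angle O9-C8-N12-C11 of molecule B goes from about -175° in the starting form to -63° at the top of the barrier and to about 0° in the final form. At the top of the barrier both groups on N12 of molecule B lean toward O9, one on each face of the carbonyl plane. The angle sum at N12 of molecule B moves from 359° through about 335° at the top of the barrier to 360°. The carbonyl group and the ethyl group are tracked next. At the top of the barrier C8-O9 of molecule B comes to 1.20 Å; it is 1.22 Å in the starting form and 1.22 Å in the final form. C8-C10 of molecule B is 1.51 Å in the starting form, 1.50 Å at the top of the barrier and 1.52 Å in the final form. In the starting form the torsion angle C13-C10-C8-O9 of molecule B is about -90°, at the top of the barrier -119°, in the final form about 100°. A turn about C10-C8 of molecule B comes with the motion. A single saddle point was located in each molecule, and more may exist. End minus start of molecule B comes to 0.1 kcal/mol, and the two count as level. Molecule A has the higher barrier, 5.7 kcal/mol above that of molecule B. At the axis, molecule A has a methine and a methylene group on nitrogen and a phenoxymethyl group on the carbonyl carbon, whereas molecule B has two methylene groups on nitrogen and an ethyl group on the carbonyl carbon. These molecules differ in more than the groups beside the axis.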